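`COC(=O)c1ccc([C:7]2=[CH:4][C:1](=[O:6])[C:2](=[O:3])[N:5]2C)cc1`

Start with what hangs on the atoms that react. C7 carries an aryl group, a benzene ring with a methyl ester para to C7. N5 carries a methyl group. C4 carries a hydrogen. C1 and C2 are carbonyl carbons side by side, with O6 on C1 and O3 on C2. C2 is also bonded to N5: an amide carbonyl. C1 is also bonded to C4: a ketone carbonyl.

The reaction as drawn: `COC(=O)c1ccc([C:7]2=[CH:4][C:1](=[O:6])[C:2](=[O:3])[N:5]2C)cc1>>COC(=O)c1ccc(/[C:7]([CH:4]=[C:1]=[O:6])=[N:5]\C)cc1.[C-:2]#[O+:3]`.

As drawn, from left to right, this step is a loss of carbon monoxide from a pyrrole-2,3-dione to an imidoylketene.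

The reactant's ring has five atoms, running N5, C7, C4, C1, C2 and closing through the bond from C2 to N5. C4-C7 is the double bond of that ring, and N5 has three carbon neighbours: C2, C7 and the methyl carbon. Two bonds break, N5-C2 and C2-C1, both of them ring bonds. No two atoms become bonded that were unbonded in the reactant. Breaking those two bonds opens the ring and frees C2 with O3 attached. That fragment is carbon monoxide: C2-O3 rises to a triple bond, drawn with a formal negative charge on C2 and a formal positive charge on O3. In the open-chain product, N5-C7 rises to a double bond, giving an imine with the methyl group on N5 and the aryl group on C7. C4-C7 drops to a single bond and C1-C4 rises to a double bond, giving the ketene end: C4 bears its hydrogen, and C1 bears O6 and nothing else beyond C4. The aryl ring and its ester stand outside the bonds that change.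

Barriers from the reactant at its lowest located minimum, in electronic energy, in the gas phase, on geometries optimised at B3LYP-D3(BJ)/def2-SVP.

This step's barrier is 45.2 kcal/mol at B3LYP-D3(BJ)/def2-SVP and 40.5 kcal/mol at B3LYP-D3(BJ)/def2-TZVP: it moves by -4.7 kcal/mol.

Its class, 84 steps computed alike, has a median of -4.9 kcal/mol for that change, with eight of ten from -5.8 kcal/mol to -4.6 kcal/mol: this step lies inside that span.

For a next step of this class computed alike: add the class's median to the barrier at B3LYP-D3(BJ)/def2-SVP and allow for 0.9 kcal/mol: so near the sum came to the barrier at B3LYP-D3(BJ)/def2-TZVP in eight of ten or more of these steps.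

For this step too the sum came within the allowance: 40.3 kcal/mol, 0.2 kcal/mol from its barrier at B3LYP-D3(BJ)/def2-TZVP.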